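`FC(F)[C:7]#[N+:1][S-:8].C[C:5](C)=[CH:3]C1CC1`

Both reactions start from the same alkene, `C[C:5](C)=[CH:3]C1CC1`, with two methyl groups on C5 and a cyclopropyl ring on C3. Both also use the same three-atom chain: carbon C7, nitrogen N1 and sulfur S8, with a formal plus charge on N1 and a formal minus charge on S8. Drawn for the difluoromethyl member, the reaction is `FC(F)[C:7]#[N+:1][S-:8].C[C:5](C)=[CH:3]C1CC1>>C[C:5]1(C)[S:8][N:1]=[C:7](C(F)F)[C@H:3]1C1CC1`. Two bonds form, C7-C3 and S8-C5, while C3-C5 drops to a single bond and N1-C7 drops from a triple to a double bond. The product carries a five-membered ring that holds sulfur and nitrogen.

One thing differs, and that is the group on C7. The hydrogen member starts from `[CH:7]#[N+:1][S-:8]`, and the difluoromethyl member starts from `FC(F)[C:7]#[N+:1][S-:8]`. The change sits directly on an atom that gets a new bond, while S8, the other chain atom that bonds to the alkene, stands two bonds away from C7 through N1.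

As a chemist planning this ring, I have three questions. How high is the barrier in each case? What happens at the changed carbon at the transition state? What happens at the sulfur end? Energies are given in electronic energy at ωB97M-V/def2-TZVP//B3LYP-D3(BJ)/def2-SVP in the gas phase, unless something else is named, and a barrier is counted from the separated molecules. From the hydrogen member to the difluoromethyl member the barrier in electronic energy above the separated molecules at ωB97M-V/def2-TZVP//B3LYP-D3(BJ)/def2-SVP in the gas phase goes down by 4.1 kcal/mol, from 11.2 kcal/mol to 7.1 kcal/mol.

Now to the transition states, starting with the bond at the changed atom. In the optimised structures, C7-C3 at the transition state of the difluoromethyl member, 2.23 Å, is longer than that bond at the transition state of the hydrogen member, 2.19 Å. At the sulfur end of the chain, S8-C5 at the transition state of the hydrogen member, 2.96 Å, is shorter than that bond at the transition state of the difluoromethyl member, 3.02 Å. How far have the two new bonds come in each member, and how evenly? The bond orders are of Wiberg's kind, in the IAO basis, at B3LYP-D3(BJ)/def2-SVP. On that measure, the two members are about the same in the mean share of their change in bond order that the two forming bonds have made and the synchronicity, all at the transition state. As for the place on the path, the transition state is early in both members.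

The step ends in the ring products, `CC1(C)SN=C[C@H]1C1CC1` for the hydrogen member and `CC1(C)SN=C(C(F)F)[C@H]1C1CC1` for the difluoromethyl member. For these two ends of the path, the reaction energy in electronic energy between the separate, relaxed molecules of the two sides at ωB97M-V/def2-TZVP//B3LYP-D3(BJ)/def2-SVP in the gas phase for the hydrogen member, -52.2 kcal/mol, is higher than that for the difluoromethyl member, -60.9 kcal/mol. The barriers come up once more, with a second method: the barrier in electronic energy above the separated molecules at B3LYP-D3(BJ)/def2-SVP in the gas phase for the hydrogen member, 6.4 kcal/mol, is higher than that for the difluoromethyl member, 0.8 kcal/mol.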